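Student: Which bonds change in this step, and how far does its barrier depend on the kind of calculation?

Tutor: Let us read the groups off the drawing, one atom at a time: `COC(=O)[C:2]1=[CH:7][C@@H:5]2[C@H](C)[C@@H]([N+](=O)[O-])[C@H:3]1[O:9][C:4]2=O>>COC(=O)[C:2]1=[CH:3][C@H]([N+](=O)[O-])[C@@H](C)[CH:5]=[CH:7]1.O=[C:4]=[O:9]`. On the left, C2 carries the methyl ester group and is doubly bonded to C7, a carbon with one hydrogen. C3 and C5 also carry one hydrogen each; the carbon next to C3 bears the nitro group, and the carbon next to C5 bears a methyl group. As drawn, from left to right, this step is a retro-Diels-Alder loss of carbon dioxide from the bicyclic adduct of a 2-pyrone and an alkene. The reactant is a ring of six carbons, bridged across C3 and C5 by two atoms: O9, attached to C3, and C4, a carbonyl carbon attached to C5. Two bonds break, the two that tie this bridge to the ring: C5-C4 breaks and C3-O9 breaks. The six-membered ring comes away as one product, and what is new in it is its pair of double bonds: C5-C7 rises to a double bond, C2-C3 rises to a double bond, and C7-C2 between them drops to a single bond. The ester group on C2 now stands on a ring double bond, and C3 and C5 are each doubly bonded carbons with one hydrogen. The bridge leaves as carbon dioxide, in which O9-C4 rises to a double bond, and C4 now bears two doubly bonded oxygens. The geometries come from B3LYP-D3(BJ)/def2-SVP; the barriers, electronic energies in the gas phase, count from the reactant at its lowest located minimum. This step's barrier is 39.2 kcal/mol at M06-2X/def2-TZVP and 38.8 kcal/mol at ωB97M-V/def2-TZVP: it moves by -0.4 kcal/mol. The 244 steps of its class computed alike show -0.5 kcal/mol in the median for that change, eight of ten between -0.7 kcal/mol and -0.2 kcal/mol: this step lies inside that span. The barrier at ωB97M-V/def2-TZVP of a next step computed alike is estimated by its barrier at M06-2X/def2-TZVP with the class's median added, give or take 0.3 kcal/mol: in the class itself that held for eight of ten or more of the steps. If nothing is added, this step's barrier at M06-2X/def2-TZVP is 0.4 kcal/mol off the one at ωB97M-V/def2-TZVP; the class's median added gives a sum of 38.7 kcal/mol, 0.1 kcal/mol away: within the allowance. The 244 steps counted include this step.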